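The reaction as drawn is `O=c1n(c2c(c(=O)n1C)n(c(/C=C/c1cc(OC)c(c(c1)OC)OC)n2)C[C:7]#[CH:3])C.C1CCCC([N:9]=[N+:5]=[N-:6])C1>>[c:7]1([n:6][n:5][n:9]([cH:3]1)C1CCCCC1)Cn1c2c(=O)n(C)c(=O)n(C)c2nc1/C=C/c1cc(c(OC)c(OC)c1)OC`. On the left, C7 and C3 are joined by a triple bond. C3 carries the terminal hydrogen, and C7 carries a methylene group attached to a ring nitrogen of a fused bicyclic system with two carbonyl groups. A styryl group on that system bears a trimethoxyphenyl ring. In the azide, N9 bears the cyclohexyl ring, N5 is the central nitrogen and N6 is the terminal one. On the right, C3-N9 and C7-N6 are the new bonds, and the product carries a five-membered triazole ring.

This is a cycloaddition of an azide to a terminal alkyne that gives the 1,4-triazole.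

The forecaster saw the structures, the bonds that change, the method and the questions, but no number. The forecaster judged the alkyne to be essentially unactivated. It reasoned that the methylene group on the ring nitrogen would give only a mild inductive withdrawal. It also reasoned that the styryl and trimethoxyphenyl parts would lie too far away to act electronically. The azide, with its simple secondary alkyl group, was thought to have no strong polarisation. The forecaster reasoned that the barrier would come mainly from the cost of bending both the azide and the alkyne. It further expected the large, flat substrate to hold the azide by dispersion and dipole contacts. The forecaster reasoned that part of that contact would be lost in the compact transition state, and it expected this loss to add to the barrier.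

For the geometry, the forecaster expected both forming bonds to be long, given a strongly exothermic step. It reasoned that the alkyl group on N9 would hinder approach at that nitrogen. It expected N6 to be the more exposed atom and C7-N6 to be the shorter contact. The forecaster also reasoned that the substituent on C7 would push back slightly and keep the difference between the two contacts small.

The origin of geometries and energies is OrbMol v2, a neural network potential. The potential imitates ωB97M-V with def2-TZVPD. A small network trained on similar steps at the potential's target DFT level corrected geometries and energies alike. Barriers count from the complex of the two partners, as gas-phase electronic energy. For the whole step, the calculation gives an energy change of -70.0 kcal/mol from one end of the path to the other. The transition state presents an activation barrier of 24.9 kcal/mol. The blind guess of 24.0 kcal/mol for the barrier came out 0.9 kcal/mol too low. The start is one located arrangement of the partners, in one conformer, which need not be the lowest.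

Turning to the bonds, GFN2-xTB gave both the charges and the Wiberg bond orders. The two forming bonds show a bond order of 0.27 for C3-N9 at the saddle point and a bond order of 0.26 for C7-N6. Within the azide unit, the same structure has a bond order of 1.48 for N9-N5 and a bond order of 2.07 for N5-N6. The alkyne unit has a bond order of 2.58 for C3-C7.

In the product, the two new bonds measure a C3-N9 distance of 1.35 Å at the path's product end and a C7-N6 distance of 1.36 Å at the end of the path. The computed saddle point shows C3-N9 at 2.10 Å. The forecast of 2.21 Å for C3-N9 came out 0.11 Å too long. The other new bond appears there with C7-N6 at 2.18 Å in the transition structure. The guess of 2.08 Å for C7-N6 lay 0.10 Å too short. The expectation that C7-N6 would be the shorter contact did not hold.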